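The structures as drawn, `CO/[CH:1]=[C:7](C(F)(F)F)/[CH:3]=[CH:6]\[CH3:4]>>CO[CH2:1]/[C:7](C(F)(F)F)=[CH:3]\[CH:6]=[CH2:4]`, put a methoxy group on C1 and a trifluoromethyl group on its neighbour C7. C7 connects through C3 to C6, and C6 carries the methyl carbon C4, which bears H4. Between the two sides, H4-C4 breaks and H4-C1 forms. C4-C6 rises to a double bond and C3-C7 rises to a double bond, while C6-C3 drops to a single bond and C7-C1 drops to a single bond.

As drawn, from left to right, this step is a [1,5]-sigmatropic hydrogen shift.

The forecaster reasoned that the hydrogen must cross a tight cyclic arrangement with a carbon-hydrogen bond partly broken at the transition state. The forecaster thought the shift not strongly polarized, so it expected the two substituents to alter the climb only slightly. The forecaster judged that the reactant would lose its push-pull double bond, and it reasoned that the oxygen lone pair would leave the conjugated chain. The forecaster argued that a new terminal alkene should cost energy. The forecaster concluded that the step should be mildly uphill.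

The first question is the height of the saddle point. Here the level is ωB97M-V/def2-TZVP//B3LYP-D3(BJ)/def2-SVP in the gas phase, energies are told in electronic energy and a barrier is measured from the reactant at its lowest located minimum, save where something else is named. The calculation finds a barrier of 38.1 kcal/mol in electronic energy above the reactant at its lowest located minimum at ωB97M-V/def2-TZVP//B3LYP-D3(BJ)/def2-SVP in the gas phase. The blind forecast of 35.0 kcal/mol for the barrier in electronic energy above the reactant at its lowest located minimum at ωB97M-V/def2-TZVP//B3LYP-D3(BJ)/def2-SVP in the gas phase came out 3.1 kcal/mol too low.

The same saddle point carries other numbers in other kinds of energy. Zero-point energy is the vibrational energy that a molecule keeps even in its lowest vibrational state. Once it is included, the step shows a barrier of 35.4 kcal/mol in electronic energy with zero-point energy above the reactant at its lowest located minimum at ωB97M-V/def2-TZVP//B3LYP-D3(BJ)/def2-SVP in the gas phase. Enthalpy brings a barrier of 34.7 kcal/mol in enthalpy above the reactant at its lowest located minimum at ωB97M-V/def2-TZVP//B3LYP-D3(BJ)/def2-SVP in the gas phase. Free energy then gives a barrier of 36.8 kcal/mol in free energy (harmonic, 1 atm) above the reactant at its lowest located minimum at ωB97M-V/def2-TZVP//B3LYP-D3(BJ)/def2-SVP in the gas phase. A separate treatment of the low modes yields a barrier of 36.3 kcal/mol in free energy (low modes after Grimme, 1 atm) above the reactant at its lowest located minimum at ωB97M-V/def2-TZVP//B3LYP-D3(BJ)/def2-SVP in the gas phase. The other standard state gives a barrier of 36.8 kcal/mol in free energy (harmonic, 1 M) above the reactant at its lowest located minimum at ωB97M-V/def2-TZVP//B3LYP-D3(BJ)/def2-SVP in the gas phase.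

The functional is the next thing to vary. The barrier in electronic energy above the reactant at its lowest located minimum in the gas phase, always with the saddle point and the minima on both sides as optimised at B3LYP-D3(BJ)/def2-SVP, comes to 34.2 kcal/mol at B3LYP-D3(BJ)/def2-SVP, 37.5 kcal/mol at M06-2X/6-311+G(d,p), 33.5 kcal/mol at PBE0-D3(BJ)/def2-TZVP, 37.9 kcal/mol at ωB97X-D/def2-TZVP and 38.1 kcal/mol at ωB97M-V/def2-TZVP.

Solvent comes last. The barrier, counted from the reactant at its lowest located minimum, moves by 0.2 kcal/mol on the way from the gas phase into the SMD (solvation model based on density) continuum model of acetonitrile, at B3LYP-D3(BJ)/def2-SVP, in electronic energy: the two values count as about the same. For the second solvent, the barrier, counted from the reactant at its lowest located minimum, moves by 0.1 kcal/mol on the way from the gas phase into the SMD (solvation model based on density) continuum model of toluene, at B3LYP-D3(BJ)/def2-SVP, in electronic energy: the two values count as about the same.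

The step leads to the product. The path has a reaction energy that comes to 5.0 kcal/mol in electronic energy between the minima at the two ends of the path at ωB97M-V/def2-TZVP//B3LYP-D3(BJ)/def2-SVP in the gas phase. The step has a reaction energy that comes to 1.7 kcal/mol in electronic energy between the reactant and the product, each at its lowest located minimum at ωB97M-V/def2-TZVP//B3LYP-D3(BJ)/def2-SVP in the gas phase. The blind forecast of 4.0 kcal/mol for the reaction energy in electronic energy between the reactant and the product, each at its lowest located minimum at ωB97M-V/def2-TZVP//B3LYP-D3(BJ)/def2-SVP in the gas phase came out 2.3 kcal/mol too high.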